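`Br/[CH:9]=[CH:3]/[CH:7]=[CH2:1].O=C1C[C:5](=[CH2:2])C(=O)O1`

A bromine atom sits on C9, one terminus of the diene `Br/[CH:9]=[CH:3]/[CH:7]=[CH2:1]`; the other terminus, C1, is an unsubstituted methylene carbon. C9 is double-bonded to C3 and C1 to C7, and the inner carbons C3 and C7 are linked by a single bond. The dienophile `O=C1C[C:5](=[CH2:2])C(=O)O1` is a cyclic anhydride whose five-membered ring holds two carbonyl carbons, the oxygen between them, a methylene carbon and C5. C5 stands next to one of these carbonyl carbons and to the ring methylene carbon, and it carries an exocyclic double bond to the methylene carbon C2. Two bonds form: C1-C5 forms between the unsubstituted diene terminus and the substituted alkene carbon, and C9-C2 forms between the brominated terminus and the alkene's methylene carbon. In the same step C1-C7 drops to a single bond, C3-C9 drops to a single bond and C5-C2 drops to a single bond, while C7-C3 rises to a double bond. The transition state is endo, with the reacting atoms in a ring of six. The product `O=C1C[C@:5]2(C(=O)O1)[CH2:1][CH:7]=[CH:3][C@@H:9](Br)[CH2:2]2` has a new six-membered carbon ring, which shares only C5 with the anhydride ring, and C9 now bears bromine and hydrogen. A card (a summary in numbers, counted over reactions of one class) of this reaction's class rests on 32 reactions that we have computed ourselves; each is, as drawn, a Diels-Alder reaction; without exception they pair itaconic anhydride with a 1-substituted or 2-substituted open-chain diene, or a monosubstituted or 1,1-disubstituted alkene with a 2-substituted one; of each the card counts the path that puts the dienophile's carbonyl group on its double bond endo (under the diene, towards its two inner carbons) and places the carbon that bears it 1,3 to the diene's substituted carbon on the new ring. The level is ωB97M-V/def2-TZVP//B3LYP-D3(BJ)/def2-SVP in the gas phase, the energies are electronic, and a barrier counts from the separated molecules. Half of the card's barriers lie under 17.0 kcal/mol, half over it; the middle eight tenths reach from 14.7 kcal/mol to 19.2 kcal/mol. Tried on its own members, each left out in turn, the median of the others misses the calculated barrier by 1.8 kcal/mol on the mean; 59% of these estimates lie within two kcal/mol. Estimated from the other members alone, this reaction's barrier is 16.7 kcal/mol. For this reaction the calculation gives a barrier of 17.4 kcal/mol. Against the card's middle eight tenths this barrier lies inside the span. The estimate stands 0.7 kcal/mol too low, which is smaller than the 1.8 kcal/mol that the card errs by on the mean. Of the two forming bonds the card counts, in each reaction, the shorter and the longer; at the saddle point, in eight of ten of the card's reactions the shorter forming bond (C9-C2 here) measures between 2.03 Å and 2.13 Å; the card's estimate is 2.09 Å, the calculated length 2.12 Å; in eight of ten of the card's reactions the longer forming bond (C1-C5 here) measures between 2.41 Å and 2.57 Å; the card's estimate is 2.48 Å, the calculated length 2.42 Å.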